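As drawn, the step sets a carbonyl group on one side against a vinyl group on a urea nitrogen on the other: `[O:8]=[CH2:2].C=[CH:3][NH:5]C(N)=O>>C=[CH:3][O:8][CH2:2][NH:5]C(N)=O`. The steps classed with this one are steps that start from two molecules, taken from a public data set and computed anew; they share one pattern of bonds with it: a carbon-nitrogen bond forms, a carbon-oxygen bond forms, a carbon-nitrogen bond breaks and a carbon-oxygen double bond becomes a single bond. For the class it counts which bonds change and which of them share an atom, nothing else in the molecules; no member has more than 10 non-hydrogen atoms.

Formaldehyde is the plain carbonyl partner: C2 carries two hydrogens and a double bond to O8, and O8 carries no other group. Vinylurea is the second partner. Its N5 has three neighbours: one hydrogen, the vinyl carbon C3 and the carbonyl carbon of the urea group, which also bears the urea oxygen and an amino group. C3 is the inner carbon of the vinyl group: it carries one hydrogen, a double bond to the terminal methylene carbon and the single bond to N5. Two bonds form: C2-N5 joins the formaldehyde carbon to the urea nitrogen, and C3-O8 joins the vinyl carbon to the formaldehyde oxygen. One bond breaks: N5-C3, the link between the urea nitrogen and the vinyl group. C2-O8 drops to a single bond. At the saddle point the reacting atoms C2, N5, C3 and O8 form a ring of four atoms. New in the product is a link of O8 and C2 between the vinyl group and the urea nitrogen: O8 now bears C3 and C2, C2 bears O8 and N5, and C3 bears O8 where it bore N5.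

Measured from the separated molecules, the two barriers share one level, B3LYP-D3(BJ)/def2-SVP, which also gave geometries and harmonic frequencies; each gas counts as ideal, 1 atm, 298.15 K; in this class two molecules meet at the saddle point. To reach a free energy of activation the electronic barrier is corrected for zero-point energy, for thermal enthalpy and, through minus the temperature times its change, for entropy. A correction of +15.2 kcal/mol leads from this step's barrier of 51.2 kcal/mol in electronic energy to 66.4 kcal/mol in free energy. The entropy term alone comes to +14.0 kcal/mol: at the saddle point two molecules move as one unit, and free motion has turned into vibration. +14.0 kcal/mol is the median correction over 120 of the class's steps, and +11.8 kcal/mol to +15.4 kcal/mol holds four in five of them; the step told here lies inside that range. On a further step of the class add 14.0 kcal/mol to the electronic barrier and keep a margin of 2.2 kcal/mol: that held in at least four of five counted steps. This step's own sum, 65.2 kcal/mol, misses the computed 66.4 kcal/mol by 1.2 kcal/mol: inside the margin.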